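When the sulfur of this ring meets this bromide, how high is the barrier, and how close did a blind forecast come to the transition state?

Let us begin with what the forecaster could see, and what it could not. It had the structures, the bonds that change, the method, the medium and the question; it had no number from the calculation. Here is the same view for you, the reaction as drawn: `C1CC[S:9]CC1.C[CH:8](C)[Br:5]>>C[CH:8](C)[S+:9]1CCCCC1.[Br-:5]`. As drawn, from left to right, this step is a bimolecular alkylation of a sulfide by an alkyl halide to a sulfonium salt. Partner A is `C1CC[S:9]CC1`, which bears S9, and partner B is `C[CH:8](C)[Br:5]`, which bears Br5 and C8. Now read the drawing atom by atom. S9 stands in a saturated six-membered ring, joined to two methylene groups. C8 carries two methyl groups, one hydrogen and Br5. S9-C8 forms and C8-Br5 breaks. The reactants carry no formal charge, while the products are a sulfonium cation and a bromide anion.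

From there the forecaster reasoned that the neutral sulfur would attack C8 from the side opposite the bromine. It expected the reaction to create charge along the way, and it thought the polar medium should stabilise the developing ions. The sulfur was thought to be a competent donor of no exceptional strength. The two methyl groups on C8 should raise the barrier above that of a primary carbon. Bromide should be a good leaving group on this carbon. From these points the forecaster inferred a single figure for the barrier. The forecaster pictured both partial bonds at the transition state as long for a large sulfur and a large bromine. It expected S9-C8 and C8-Br5 to be stretched to roughly equal extents. It concluded that bond making and bond breaking would be balanced, and that the transition state would be central.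

Now to the calculation, and to the geometry before any energy. The path runs in one stage, over a saddle point with a single imaginary frequency of 296i cm-1. The three reacting atoms make an angle S9-C8-Br5 of 150° at the transition state. Take the bond that must break. The path opens with a C8-Br5 distance of 2.03 Å at the reactant end of the path. The saddle point then has a C8-Br5 distance of 2.68 Å at the transition state. The forecast of 2.48 Å for C8-Br5 was 0.20 Å too short. On the sulfur side, the saddle point has an S9-C8 distance of 2.69 Å. The forecast of 2.45 Å for S9-C8 was 0.24 Å too short. The finished sulfonium cation has an S9-C8 distance of 1.86 Å at the product end of the path.

How far have the two bonds come in the saddle structure? Bond orders are Wiberg bond orders in the IAO basis and charges are IAO charges, at B3LYP-D3(BJ)/ma-def2-SVP (with p functions on hydrogen). The structure carries an S9-C8 bond order of 0.27 at the transition state and a C8-Br5 bond order of 0.37. S9-C8 stands at 30% of its change in bond order, and C8-Br5 stands at 61% of its change in bond order. At the transition state, S9-C8 is less advanced than C8-Br5. By this measure, bond breaking runs ahead of bond making, contrary to the forecast that the two would be balanced. The two forming and breaking bonds have made 45% of their change in bond order on average at the transition state, with a synchronicity of 0.66 at the transition state. The blind forecast that the transition state would be central holds: the transition state is central.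

What about the charges? Br5 goes from a charge of -0.19 e on Br5 at the reactant end of the path to a charge of -0.71 e on Br5 at the transition state. S9 goes from a charge of 0.00 e on S9 at the reactant end of the path to a charge of 0.16 e on S9 at the transition state. Partner A has given up 0.22 e of charge at the transition state, and partner B has taken up 0.22 e of charge at the transition state.

Energies come last. Energies are given in electronic energy at ωB97M-V/def2-TZVP//B3LYP-D3(BJ)/ma-def2-SVP (with p functions on hydrogen) in a conductor-like polarizable continuum model of acetonitrile, unless something else is named, and a barrier is counted from the complex of the two partners; the geometries were optimised in that medium too. Begin with the frontier orbitals. The gap from the HOMO of partner B to the LUMO of partner A at B3LYP-D3(BJ)/ma-def2-SVP (with p functions on hydrogen), 8.1 eV, is larger than the gap from the HOMO of partner A to the LUMO of partner B at B3LYP-D3(BJ)/ma-def2-SVP (with p functions on hydrogen), 5.6 eV. The step as a whole comes to a reaction energy of -11.0 kcal/mol in electronic energy between the minima at the two ends of the path at ωB97M-V/def2-TZVP//B3LYP-D3(BJ)/ma-def2-SVP (with p functions on hydrogen) in a conductor-like polarizable continuum model of acetonitrile. What does it cost to bend the partners into their shapes at the saddle point? The electronic distortion energy of partner A at B3LYP-D3(BJ)/ma-def2-SVP (with p functions on hydrogen) in a conductor-like polarizable continuum model of acetonitrile, 0.1 kcal/mol, is smaller than that of partner B, 20.3 kcal/mol. Against that stands an electronic interaction energy of -9.0 kcal/mol between the two distorted partners at the transition state at B3LYP-D3(BJ)/ma-def2-SVP (with p functions on hydrogen) in a conductor-like polarizable continuum model of acetonitrile. The 0.1 kcal/mol of electronic energy to distort partner A, the 20.3 kcal/mol of electronic energy to distort partner B and the electronic interaction energy of -9.0 kcal/mol between them add up to the barrier of 11.4 kcal/mol in electronic energy above the separated molecules at B3LYP-D3(BJ)/ma-def2-SVP (with p functions on hydrogen) in a conductor-like polarizable continuum model of acetonitrile. Beside it stands a barrier in electronic energy above the complex of the two partners at B3LYP-D3(BJ)/ma-def2-SVP (with p functions on hydrogen) in a conductor-like polarizable continuum model of acetonitrile that comes to 15.3 kcal/mol. One caution: in a basis of this size each partner borrows the other's basis functions once the two are close, which lowers the complex and the transition state by a few kcal/mol against the separated molecules (basis-set superposition). That leaves the height you asked about. The calculation settles on a barrier in electronic energy above the complex of the two partners at ωB97M-V/def2-TZVP//B3LYP-D3(BJ)/ma-def2-SVP (with p functions on hydrogen) in a conductor-like polarizable continuum model of acetonitrile that comes to 21.4 kcal/mol. The blind forecast of 24.0 kcal/mol for the barrier in electronic energy above the complex of the two partners at ωB97M-V/def2-TZVP//B3LYP-D3(BJ)/ma-def2-SVP (with p functions on hydrogen) in a conductor-like polarizable continuum model of acetonitrile was 2.6 kcal/mol too high.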